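All the forecaster could see was the drawn reaction, with the bonds that change: `[cH:2]1c([cH:7][c:1]([cH:6][c:3]1[N+](=O)[O-])[O:11][C:12](C)(C)[CH:8]=[CH2:9])/C=N/n1cnnc1>>n1ncn(/N=C/C2=[CH:7][C:1](=[O:11])[C@H:6]([C:3](=[CH:2]2)[N+]([O-])=O)[CH2:9][CH:8]=[C:12](C)C)c1`. What it could not see was any number from the calculation.

Start with the structures. In the reactant, O11 joins the ring carbon C1 to the tertiary carbon C12. C12 bears two methyl groups and the vinyl group made up of C8 and C9. C6 is a ring carbon with one hydrogen, standing between C1 and C3, and C3 bears the nitro group. The imine-linked triazole sits on the ring carbon between C2 and C7. In the product, C9-C6 forms and C12-O11 breaks. O11-C1 turns into a double bond, C8-C12 turns into a double bond, and C9-C8 turns into a single bond.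

The change drawn is a Claisen rearrangement of an allyl aryl ether.

The forecaster reasoned that the price lay in breaking the carbon-oxygen bond and giving up the benzene ring. It thought that the new carbon-carbon bond would repay this only in part at the transition state. The forecaster pictured a transition state with allyl cation and phenoxide character. It argued that the two methyl groups on C12 would weaken the breaking bond and bring the barrier down. It judged that the nitro group on C3 would also help by stabilising the phenoxide-like ring. The forecaster expected a barrier below that of a simple allyl aryl ether. It expected the transition state to be early in bond formation and advanced in bond breaking. A long separation was expected at C12-O11. C9-C6 should also be long because the substituted allyl part would carry charge and need less bonding support from the ring.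

For the numbers that come next, energies are gas-phase electronic energy, counted from the minimum at the start of the path. Both geometries and energies stem from a neural network potential, OrbMol v2.

The step has a 33.6 kcal/mol barrier. The blind forecast of 29.5 kcal/mol for the barrier came out 4.1 kcal/mol too low. The step also comes with an 11.8 kcal/mol reaction energy between the minima at either end. The path started from one initial conformer.

Geometry is the next question, beginning with the bond that breaks. The calculation places C12-O11 at 1.47 Å in the path's first minimum and C12-O11 at 2.21 Å at the saddle. The forecast of 2.32 Å for C12-O11 was 0.11 Å too long.

Wiberg bond orders were taken from GFN2-xTB. On the allyl side come a C12-O11 bond order of 0.21 in the transition structure, a C8-C12 bond order of 1.42 and a C9-C8 bond order of 1.46. On the ring side come an O11-C1 bond order of 1.49, a C1-C7 bond order of 1.18 and a C1-C6 bond order of 1.16. Around C3 stand a C3-C6 bond order of 1.24 and a C2-C3 bond order of 1.52.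

The bond that forms carries a C9-C6 bond order of 0.35. The optimised structures place C9-C6 at 1.57 Å at the path's end and C9-C6 at 2.15 Å in the transition state. The forecast of 2.48 Å for C9-C6 proved 0.33 Å too long. The potential mimics ωB97M-V with def2-TZVPD. A correction fitted to DFT on similar steps lowered the energy of the saddle point by three tenths of a kcal/mol.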